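Start with the groups on the reacting atoms in `[CH2:4]=[S+:5][O-:6].C[C:3](C)=[CH:8]C(F)F>>C[C:3]1(C)[O:6][S:5][CH2:4][C@@H:8]1C(F)F`. C3 carries two methyl groups. C8 carries a hydrogen and a difluoromethyl group. On the other partner, C4 is a methylene end on S5, and S5 carries O6, drawn with a positive charge on S5 and a negative charge on O6. As drawn, from left to right, this step is a 1,3-dipolar cycloaddition of a sulfine (a thiocarbonyl oxide) to an alkene. What has to change? C4-C8 forms and O6-C3 forms. C8-C3 drops to a single bond, and C4-S5 drops to a single bond. Look at the product and you count a ring of five atoms, with oxygen and sulfur side by side.

How hard should this be, judging from the structures alone? From the drawing one would expect the two methyl groups on C3 to hinder the approach. The forecaster reasoned that the difluoromethyl group would lower the electron density of the alkene. It judged that the alkene would not be strongly activated toward the sulfine. You would then expect a barrier somewhat above that of a highly activated dipolar pair. And the energy of the whole step? The forecaster reasoned that two sigma bonds would replace two pi bonds and a charge-separated sulfur-oxygen unit. It expected the weak sulfur-oxygen single bond and the loss of the delocalized sulfine to temper that gain. The step should therefore run downhill, though by a limited amount.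

First the ground rules: unless something else is named, an energy here is an electronic energy at ωB97M-V/def2-TZVP on geometries from B3LYP-D3(BJ)/def2-SVP in the gas phase, and a barrier is counted from the separated molecules. How high is the saddle point? The calculation gives a barrier of 16.1 kcal/mol in electronic energy above the separated molecules at ωB97M-V/def2-TZVP//B3LYP-D3(BJ)/def2-SVP in the gas phase. As for that height, the blind forecast of 17.0 kcal/mol for the barrier in electronic energy above the separated molecules at ωB97M-V/def2-TZVP//B3LYP-D3(BJ)/def2-SVP in the gas phase was 0.9 kcal/mol too high, which counts as a hit.

What does zero-point energy do? Going from electronic energy to electronic energy with zero-point energy at B3LYP-D3(BJ)/def2-SVP in the gas phase raises the barrier, counted from the separated molecules, by 1.4 kcal/mol. And enthalpy? Going from electronic energy to enthalpy at B3LYP-D3(BJ)/def2-SVP in the gas phase moves the barrier, counted from the separated molecules, by 0.7 kcal/mol, which counts as about the same. Turn to free energy and you meet a barrier of 30.8 kcal/mol in free energy (harmonic, 1 atm) above the separated molecules at ωB97M-V/def2-TZVP//B3LYP-D3(BJ)/def2-SVP in the gas phase.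

What are low modes after Grimme? That treatment places each vibration's entropy between that of a harmonic oscillator and that of a free rotor, closer to the rotor the softer the vibration, and the other terms stay harmonic. With that treatment you arrive at a barrier of 30.8 kcal/mol in free energy (low modes after Grimme, 1 atm) above the separated molecules at ωB97M-V/def2-TZVP//B3LYP-D3(BJ)/def2-SVP in the gas phase. And the standard state? You then have a barrier of 28.9 kcal/mol in free energy (low modes after Grimme, 1 M) above the separated molecules at ωB97M-V/def2-TZVP//B3LYP-D3(BJ)/def2-SVP in the gas phase.

Where does the step lead? The path ends with a -33.1 kcal/mol reaction energy in electronic energy between the minima at the two ends of the path at ωB97M-V/def2-TZVP//B3LYP-D3(BJ)/def2-SVP in the gas phase. The geometry method has a -38.4 kcal/mol reaction energy in electronic energy between the minima at the two ends of the path at B3LYP-D3(BJ)/def2-SVP in the gas phase. The relaxed molecules show a -39.1 kcal/mol reaction energy in electronic energy between the separate, relaxed molecules of the two sides at ωB97M-V/def2-TZVP//B3LYP-D3(BJ)/def2-SVP in the gas phase. The blind forecast of -32.0 kcal/mol for the reaction energy in electronic energy between the separate, relaxed molecules of the two sides at ωB97M-V/def2-TZVP//B3LYP-D3(BJ)/def2-SVP in the gas phase was 7.1 kcal/mol too high.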